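`C[N+:4](C)([CH2:2][CH3:8])[CH-:5]C#N`

Nitrogen N4 carries a formal positive charge and four carbon groups: two methyl groups, the ethyl group made of C2 and C8, and the carbon C5. C5 holds a formal negative charge and a cyano group. H8 is one of the hydrogens on C8, the ethyl carbon that is not bonded to N4. The reaction as drawn is `C[N+:4](C)([CH2:2][CH3:8])[CH-:5]C#N>>[CH2:8]=[CH2:2].C[N:4](C)[CH2:5]C#N`.

As drawn, from left to right, this step is an alpha',beta elimination of a free ammonium ylide over five centres, the ylide carbon taking the beta hydrogen, giving an alkene and a tertiary amine.

What changes in the drawing? H8-C5 forms, H8-C8 breaks and C2-N4 breaks. C8-C2 rises to a double bond. The products are ethylene and a neutral tertiary amine in which C5 is a methylene group bearing the cyano group.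

How high should the climb be? The forecaster reasoned that the cyclic hydrogen shift was geometrically accessible. It reasoned that the positively charged nitrogen would weaken the carbon-nitrogen bond and make the beta hydrogen acidic. The forecaster argued that the cyano group would tame the ylide as a base. It expected a barrier above that of a bare ylide.

And how far downhill should the step run? The forecaster reasoned that losing the separated formal charges should release energy. It thought that the cyano group would reduce that release. It still expected a clearly downhill step.

What follows is electronic energy at ωB97M-V/def2-TZVP on geometries from B3LYP-D3(BJ)/def2-SVP in the gas phase wherever nothing else is named, with each barrier counted from the reactant at its lowest located minimum. The calculation finds a barrier of 26.0 kcal/mol in electronic energy above the reactant at its lowest located minimum at ωB97M-V/def2-TZVP//B3LYP-D3(BJ)/def2-SVP in the gas phase. On the height of this saddle point, the blind forecast of 27.0 kcal/mol for the barrier in electronic energy above the reactant at its lowest located minimum at ωB97M-V/def2-TZVP//B3LYP-D3(BJ)/def2-SVP in the gas phase came out 1.0 kcal/mol too high, which counts as a hit.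

What becomes of that height when the kind of energy changes? Zero-point vibrations come in with a barrier of 21.9 kcal/mol in electronic energy with zero-point energy above the reactant at its lowest located minimum at ωB97M-V/def2-TZVP//B3LYP-D3(BJ)/def2-SVP in the gas phase. The next kind brings a barrier of 21.9 kcal/mol in enthalpy above the reactant at its lowest located minimum at ωB97M-V/def2-TZVP//B3LYP-D3(BJ)/def2-SVP in the gas phase. The free energy of activation is the difference in free energy between the saddle point and the reactant, the quantity that enters a rate. Its harmonic form stands at a barrier of 21.6 kcal/mol in free energy (harmonic, 1 atm) above the reactant at its lowest located minimum at ωB97M-V/def2-TZVP//B3LYP-D3(BJ)/def2-SVP in the gas phase. The treatment of the low modes brings a barrier of 21.8 kcal/mol in free energy (low modes after Grimme, 1 atm) above the reactant at its lowest located minimum at ωB97M-V/def2-TZVP//B3LYP-D3(BJ)/def2-SVP in the gas phase. The standard state comes next, and the harmonic count is a barrier of 21.6 kcal/mol in free energy (harmonic, 1 M) above the reactant at its lowest located minimum at ωB97M-V/def2-TZVP//B3LYP-D3(BJ)/def2-SVP in the gas phase. The low-mode count is a barrier of 21.8 kcal/mol in free energy (low modes after Grimme, 1 M) above the reactant at its lowest located minimum at ωB97M-V/def2-TZVP//B3LYP-D3(BJ)/def2-SVP in the gas phase.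

From where does the count start? Every barrier so far starts from the reactant at its lowest located minimum. The minimum at the reactant end of the path is a starting point of its own, and from it the climb comes out as a barrier of 26.0 kcal/mol in electronic energy above the minimum at the reactant end of the path at ωB97M-V/def2-TZVP//B3LYP-D3(BJ)/def2-SVP in the gas phase.

Where does the step lead? The path ends with a -16.8 kcal/mol reaction energy in electronic energy between the minima at the two ends of the path at ωB97M-V/def2-TZVP//B3LYP-D3(BJ)/def2-SVP in the gas phase. The geometry level gives a -18.0 kcal/mol reaction energy in electronic energy between the minima at the two ends of the path at B3LYP-D3(BJ)/def2-SVP in the gas phase. The products, once apart, give a -14.8 kcal/mol reaction energy in electronic energy between the separate, relaxed molecules of the two sides at ωB97M-V/def2-TZVP//B3LYP-D3(BJ)/def2-SVP in the gas phase. The blind forecast of -30.0 kcal/mol for the reaction energy in electronic energy between the separate, relaxed molecules of the two sides at ωB97M-V/def2-TZVP//B3LYP-D3(BJ)/def2-SVP in the gas phase came out 15.2 kcal/mol too low.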